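`CO[C:3](=[CH2:4])[O:5][CH2:7][C:8]#[C:6]Cc1ccccc1`

A forecaster approaching this case could see the two structures, the bonds that change, the level and the medium. It could see no number from the calculation: the height of the barrier, the lengths of C4-C6 and O5-C7 at the transition state, and the place of that transition state on the path were all open.

The reaction as drawn is `CO[C:3](=[CH2:4])[O:5][CH2:7][C:8]#[C:6]Cc1ccccc1>>CO[C:3]([CH2:4][C:6](Cc1ccccc1)=[C:8]=[CH2:7])=[O:5]`. As drawn, from left to right, this step is a propargyl Claisen-type [3,3]-sigmatropic rearrangement to an allene.

In the reactant, C3 carries the methoxy group, a double bond to the methylene carbon C4 and the ether oxygen O5. O5 is joined to the methylene carbon C7, and C7 to the alkyne carbon C8, whose triple-bond partner C6 bears the benzyl group. In the step, C4-C6 forms and O5-C7 breaks. C3-O5 rises to a double bond and C4-C3 drops to a single bond, which leaves an ester group at C3. C6, C8 and C7 end up as the allene.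

The forecaster reasoned that the strong donor methoxy group on C3 would ease the breaking of O5-C7. It expected C4-C6 to be still long at the transition state and O5-C7 to be already well stretched. The forecaster thought that the same methoxy group would lower the barrier. It reasoned that the alkyne would raise the barrier again because its linear geometry would have to bend toward the ring and C6 would be a poorer nucleophile, though it was probably mistaken to cast C6, rather than the electron-rich ketene acetal carbon C4, as the nucleophile. It concluded that the two effects would partly offset each other. The forecaster judged that the new ester carbonyl and the allene would make the step clearly downhill. It concluded that the transition state would be early and that the forming bond would stay distant from its product value.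

For the energies that now come into play, the level is ωB97M-V/def2-TZVP//B3LYP-D3(BJ)/def2-SVP in the gas phase, the energies are given in electronic energy and a barrier is counted from the minimum at the reactant end of the path, unless something else is named. The calculation puts the step at a 21.9 kcal/mol barrier above the minimum at the reactant end of the path, in electronic energy at ωB97M-V/def2-TZVP//B3LYP-D3(BJ)/def2-SVP in the gas phase. The blind forecast of 27.0 kcal/mol for the barrier in electronic energy above the minimum at the reactant end of the path at ωB97M-V/def2-TZVP//B3LYP-D3(BJ)/def2-SVP in the gas phase proved 5.1 kcal/mol too high. Across the whole step, the computed figure is a reaction energy of -41.1 kcal/mol between the minima at the two ends of the path, in electronic energy at ωB97M-V/def2-TZVP//B3LYP-D3(BJ)/def2-SVP in the gas phase.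

The path has a single stage, and its saddle point has a single imaginary frequency of 507i cm-1. In the motion along that mode, of the stretching of the two forming and breaking bonds in the imaginary mode, C4-C6 makes up 43%; of the stretching of the two forming and breaking bonds in the imaginary mode, O5-C7 makes up 57%.

The geometry can now be taken bond by bond. The optimised saddle point has C4-C6 measuring 2.30 Å at the transition state, set against C4-C6 measuring 1.52 Å at the product end of the path. The blind forecast of 2.35 Å for C4-C6 at the transition state proved 0.05 Å too long, which counts as a hit. For the breaking bond, the computed structures give O5-C7 measuring 1.44 Å at the reactant end of the path and O5-C7 measuring 1.75 Å at the transition state. The forecast of 2.05 Å for O5-C7 proved 0.30 Å too long.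

Lengths are one measure of the saddle point and bond orders another, and for these the bond orders are of Wiberg's kind, in the IAO basis and the charges are IAO charges, at B3LYP-D3(BJ)/def2-SVP. The two bonds named in the drawing carry a bond order of 0.28 for C4-C6 at the transition state and a bond order of 0.56 for O5-C7. Around C3 stand a bond order of 1.28 for C3-O5 and a bond order of 1.48 for C4-C3. Along C7, C8 and C6 stand a bond order of 1.32 for C7-C8 and a bond order of 2.42 for C8-C6.

The charges can be read atom by atom. On O5 the calculation has a charge of -0.36 e on O5 at the reactant end of the path, then a charge of -0.42 e on O5 at the transition state. On C7 it has a charge of -0.05 e on C7 at the reactant end of the path, then a charge of -0.10 e on C7 at the transition state.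

How far along the path does the transition state lie? C4-C6 has covered 28% of the way to its product bond order, and O5-C7 has covered 39% of the way to its product bond order. The two forming and breaking bonds have made 34% of their change in bond order on average. The blind forecast that the transition state would be early holds: this is an early transition state.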